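The whole step stands here: `[Rh+2:2]<-1<-2<-3<-4(<-[n:3]5ccccc5-c5[cH:6]oc(-c6cc(cc(c6)C#N)F)n5)([O:1]C(C)=[O:4])<-[cH-]5[cH]1[cH]2[cH]4[cH]53>>[Rh+2:2]<-1<-2<-3<-4<-5(<-[cH-]6[cH]4[cH]3[cH]2[cH]61)([c:6]1c(nc(-c2cc(C#N)cc(c2)F)o1)-c1cccc[n:3]15)<-[O:1]=C([OH:4])C`. Starting at the cyano and fluorine groups on the benzene ring, the drawing runs through the oxazole ring, whose C6 carries H6 between the ring oxygen and the carbon bearing the pyridine ring, and it ends at N3 of that pyridine, which lends its electrons to Rh2. The ligands on Rh2 at the start include cyclopentadienyl and acetate. At the start C6 touches Rh2, although the drawing gives no bond. In the drawing Rh2-C6 and H6-O4 form while C6-H6 breaks. The step is a metalation of an aromatic carbon by rhodium, with the proton passed to a bound carboxylate. The system is a singly charged cation, computed without a counterion. A neural network potential named OrbMol v2 gave both geometries and energies. The start is the form with one arm of the carboxylate free, and the cost of getting there from the chelate is left out.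

The forecaster, given the kind of step, the drawing and a short note on the start and no number, took the metal for an electrophilic and little crowded cationic centre, with the pyridine nitrogen already holding the oxazole near, and it foresaw little reorganisation before cleavage. It reasoned that the free acetate oxygen O4 could swing toward H6, and that the ring oxygen and the electron-withdrawing aryl group at the far side of the ring made that hydrogen more acidic. Together with the cationic charge, that argued for a low barrier, though the forecaster kept some cost for the strained metallacycle fused across the oxazole. It pictured a somewhat early, proton-transfer-like saddle point, with Rh2-C6 already near its final value and the proton not quite halfway to O4. For the end it weighed a strong bond from rhodium to an electron-poor azolyl carbon against the loss of a strongly donating anionic acetate from the cation, with acetic acid staying on through its carbonyl oxygen, and it settled on a modest driving force.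

OrbMol v2 was fitted to ωB97M-V/def2-TZVPD; a small network trained at that level on similar steps corrected the electronic energies. Electronic energies include no zero-point energy, while a hydrogen moves in this step. Barriers count from the starting form, as gas-phase electronic energy. The step passes over an activation barrier of 6.1 kcal/mol. The barrier rests on a single starting conformer. For the barrier the guess stood at 12.0 kcal/mol, 5.9 kcal/mol too high. The end lies 10.5 kcal/mol below the start, leaving an activation barrier of 16.6 kcal/mol for the way back. The forecast of -5.0 kcal/mol for end minus start was 5.5 kcal/mol too high.

The geometries follow the same three points. At the start Rh2-C6 is 2.37 Å, at the transition state 2.16 Å, at the end 2.00 Å. On Rh2-C6 in the transition state the forecaster named 2.18 Å, which is 0.02 Å too long. C6-H6 is 1.08 Å at the start and 1.27 Å in the transition state. The guess for C6-H6 at the transition state, 1.32 Å, proved 0.05 Å too long. H6-O4 is 1.34 Å at the saddle and 0.98 Å at the end. The angle C6-H6-O4 measures 175° at the saddle point. The carboxylate stays on the metal through O1 in both drawn forms. At the transition state Rh2-O1 measures 2.06 Å; it is 2.03 Å at the start and 2.14 Å at the end. At the transition state Rh2-N3 stands at 2.11 Å; it is 2.10 Å at the start and 2.12 Å at the end. The angle N3-Rh2-C6 is 78° at the transition state and 77° at the end. The remaining steps of the cycle were not computed.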